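Two bonds have to be broken in `F[C@@:9]1(CC2CCCC2)[N:5]=[N:2]1>>F[C:9]CC1CCCC1.[N:5]#[N:2]`, C9-N5 and C9-N2, and the drawing marks no new bond between separate atoms. The step drawn here, read from left to right, is a loss of dinitrogen from a diazirine to a carbene. The reactant `F[C@@:9]1(CC2CCCC2)[N:5]=[N:2]1` holds a three-membered ring of C9, N5 and N2. N5 and N2 are joined to each other by a double bond, and each is joined to C9 by a single bond; neither nitrogen carries any further substituent. C9, the sole carbon of that ring, carries two groups outside it: a fluorine atom and a methylene group, and the methylene group links C9 to a cyclopentane ring. No formal charge is drawn on any atom on either side of the arrow. With C9-N5 and C9-N2 broken, N5 and N2 stand alone as dinitrogen `N#N`, their bond drawn triple, and C9 in `F[C]CC1CCCC1` bears the fluorine atom and the methylene group and nothing else, as the carbene centre. On geometries from B3LYP-D3(BJ)/def2-SVP throughout: electronic energies in the gas phase, with barriers from the reactant at its lowest located minimum. From B3LYP-D3(BJ)/def2-SVP to B3LYP-D3(BJ)/def2-TZVP this step's barrier goes from 36.0 kcal/mol to 32.0 kcal/mol: by -4.0 kcal/mol. The class's own record, 57 steps computed alike: a median move of -4.3 kcal/mol, eight of ten from -5.3 kcal/mol to -3.3 kcal/mol: this step lies inside that span. What carries over to a next step computed alike is the barrier at B3LYP-D3(BJ)/def2-SVP plus the class's median, with an allowance of 1.0 kcal/mol, as an estimate of the barrier at B3LYP-D3(BJ)/def2-TZVP: eight of ten or more of the counted steps lay inside. Two distances for this step: 4.0 kcal/mol between its barriers at B3LYP-D3(BJ)/def2-SVP and at B3LYP-D3(BJ)/def2-TZVP as they stand, 0.3 kcal/mol once the median is added (31.7 kcal/mol): the latter is within the allowance. This step is not among the 57 steps counted.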